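We begin at the whiteboard with the groups next to the metal, and we draw the whole step first: `CC1(C)Cc2nc(NCc3ccccc3)ccc2[C:5](=[O:6])C1.[IrH+:3]<-1<-2<-3<-45(<-[cH]6[cH-]1[cH]4[cH]2[cH]63)<-[NH2:4]CC[N:1]5S(=O)(C)=O>>CC1(C)Cc2nc(NCc3ccccc3)ccc2[C@@H:5]([OH:6])C1.[Ir+:3]<-1<-2<-3<-45([NH:4]CC[N:1]5S(C)(=O)=O)<-[cH]5[cH-]4[cH]1[cH]2[cH]35`

At the start Ir3 carries cyclopentadienyl and a mesylated ethylenediamine. Iridium Ir3 also holds hydrogen H3, and N4 of the diamine holds H4, while a methylsulfonyl group sits on N1. The ring ligand holds the metal through all of its carbons. In the other molecule, carbon C5 carries oxygen O6 and belongs to a saturated carbon ring fused to a pyridine ring, and that pyridine ring bears a benzylamino group. The change drawn is a transfer of two hydrogens, one from iridium and one from nitrogen, to a carbonyl group. Now we mark the named atoms on the board. In the drawing C5-H3 and O6-H4 form, and Ir3-H3 and N4-H4 break. Both energies and geometries were taken from OrbMol v2 (a neural network potential).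

The drawing leaves us some questions. What overall charge do we assign to the metal complex? The charges drawn on the metal and on its ring cancel, and the complex is neutral. Do the two molecules stay together or drift apart? The two molecules make up one complex at the start and at the end. How do the ketone and the metal complex sit against each other at C5? The aromatic ring on C5 points away from the ring ligand of Ir3, and the opposite arrangement was not computed.

Next we ask how far each hydrogen has travelled. At the saddle point the hydride lies nearer to carbon than to the metal but still bridges both, and the proton is on the move. We follow H3 first. In the starting form Ir3-H3 is 1.58 Å, at the top of the barrier 1.80 Å. At the top of the barrier C5-H3 is 1.27 Å, in the final form 1.10 Å. Then we follow H4. N4-H4 is 1.02 Å in the starting form and 1.33 Å at the top of the barrier. O6-H4 is 0.97 Å in the final form. No length is given for O6-H4 in the transition state, where the method is less certain. At the top of the barrier the angle N4-H4-O6 comes to 166°.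

What happens to the heavier atoms around these hydrogens? O6-C5 runs from 1.23 Å in the starting form to 1.34 Å at the top of the barrier and to 1.42 Å in the final form. Ir3-N4 goes from 2.13 Å in the starting form to 2.07 Å at the top of the barrier and to 1.92 Å in the final form. Ir3-N1 stands at 2.06 Å at the top of the barrier, against 2.10 Å in the starting form and 2.02 Å in the final form.

Now we turn to the energies. OrbMol v2 was fitted to ωB97M-V/def2-TZVPD; a small network trained at this level on like steps corrected its electronic energies. Electronic energies contain no zero-point energy, while a hydrogen moves in this step. The scale is gas-phase electronic energy, from the starting form. On the board we write a climb of 35.1 kcal/mol to the saddle point. A single arrangement and conformer of the partners was followed, and a lower one may exist. The end lies 20.0 kcal/mol above the start, and beside it we write 15.1 kcal/mol for the reverse step.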